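The question is which bonds change in the step `FC(F)C[C:2](CC(F)F)=[O+:9][O-:6]>>FC(F)C[C:2]1(CC(F)F)[O:6][O:9]1` and how high its barrier stands. The reacting carbon C2 carries two identical side chains, each a methylene group joined to C2 and ending in a difluoromethyl group. The fluorines stand on the outer carbons of these chains, and the methylene carbons next to C2 bear hydrogen alone beside their two carbon neighbours. The third neighbour of C2 is O9, joined to it by a double bond; O9 bears the formal positive charge, and O6, bonded to O9 alone, bears the formal negative charge. The step drawn here, read from left to right, is a closure of a carbonyl oxide to a dioxirane. The one new bond is C2-O6, which forms between the carbon and the terminal oxygen. C2-O9 drops to a single bond. The product holds a three-membered ring of C2, O6 and O9, in which C2 bears four single bonds, two to oxygen and two to methylene carbons, and neither oxygen bears a formal charge. Harmonic frequencies, geometries and energies all come from B3LYP-D3(BJ)/def2-SVP, gas phase; both barriers are heights above the reactant at its lowest located minimum; throughout this class one molecule passes through the saddle point. A barrier with zero-point energy is the electronic barrier plus the change in the energy that vibrations retain at absolute zero. The electronic barrier of this step, 22.9 kcal/mol, becomes 21.5 kcal/mol with zero-point energy: the correction amounts to -1.4 kcal/mol. 32 steps of the class are counted: their median correction is -0.9 kcal/mol, and four of five run from -1.4 kcal/mol to -0.7 kcal/mol; this step's correction lies at the lower end of that range. Expect a further step's barrier with zero-point energy to be its electronic barrier less 0.9 kcal/mol, with a margin of 0.5 kcal/mol, as in at least four of five counted steps of the class. Here: 22.0 kcal/mol with the median correction, 21.5 kcal/mol by the calculation: 0.5 kcal/mol apart, inside the margin.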